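Which groups sit at the reacting atoms? In `C=[C:2]=[C:8](/[C:3](N)=C\C)[NH2:7]>>C=[C:2]([C-:8]=[NH2+:7])/[C:3](N)=C\C`, an amino group, N7, sits on C8, and a second amino group sits on C3.

Sorted by what happens to the bonds, this step stands with steps that start from one molecule, from a public data set, recomputed at one level, in which likewise a carbon-carbon bond forms, a carbon-carbon bond breaks, a carbon-nitrogen single bond becomes a double bond and a carbon-carbon double bond becomes a single bond. For the class it counts which bonds change and which of them share an atom, nothing else in the molecule; no member has more than 10 non-hydrogen atoms.

What is the reactant? It is one open-chain molecule, an allene with an amino group and an alkenyl group on the same end carbon. A methylene end is doubly bonded to C2, and C2 is doubly bonded to C8. C8 bears N7 and is joined by a single bond to C3. Besides its amino group, C3 is doubly bonded to a carbon that carries a methyl group and a hydrogen.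

Which bonds change? C3-C2 forms and C3-C8 breaks. C8-C2 drops to a single bond, and C8-N7 rises to a double bond.

What ring belongs to the saddle point? C2, C3 and C8 form a three-membered ring there, and N7 lies outside it.

What is new in the product? C2 now bears C3, beside C8 and the methylene end. C8 bears only C2 and N7 and has a formal negative charge, while N7 has a formal positive charge.

Measured from the minimum at the reactant end of the path, the two barriers share one level, B3LYP-D3(BJ)/def2-SVP in the gas phase, which also gave geometries and harmonic frequencies; in this class one molecule passes through the saddle point. At absolute zero the vibrations still hold energy, the zero-point energy; its change up to the saddle point corrects the electronic barrier. With zero-point energy the barrier of this step reads 51.4 kcal/mol, in electronic energy 53.4 kcal/mol: they differ by the correction, -2.0 kcal/mol. Counted over 110 of the class's steps, the correction has a median of -2.0 kcal/mol; the middle four fifths reach from -2.6 kcal/mol to -1.6 kcal/mol; the step told here lies inside that range. Taking 2.0 kcal/mol off the electronic barrier of each of these steps gave the one with zero-point energy to within 0.6 kcal/mol in at least four cases in five: the margin to keep. Checked on this step itself: 51.4 kcal/mol from the rule, 51.4 kcal/mol from the calculation, a distance of 0.0 kcal/mol, inside the margin.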